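`C#[C:8][C:3](N)=O.C/[CH:7]=[CH:5]/C`

What is the barrier of the step below at two kinds of calculation, where does the step stand in its class, and what allowance does a next step of that class need? The carbonyl carbon C3 of `C#[C:8][C:3](N)=O` carries three groups as drawn: the doubly bonded oxygen, an amino group and the alkyne carbon C8, whose triple bond ends in a terminal carbon with one hydrogen. In `C/[CH:7]=[CH:5]/C` the double bond joins C7 and C5, and each of these two carbons bears one methyl group and one hydrogen, with the two methyl groups trans across the double bond as drawn. Both molecules are neutral and open-chain. The step as a whole is `C#[C:8][C:3](N)=O.C/[CH:7]=[CH:5]/C>>C#[C:8][CH:7](C)[CH:5](C)[C:3](N)=O`. Its class: steps of two public data sets, computed anew, in which bonds between the same elements form, break and change their order in the same pattern. Read across the arrow, the alkene enters the bond between the carbonyl carbon and the alkyne carbon. C3-C8 breaks. Two bonds form: C7-C8 forms between an alkene carbon and the alkyne carbon, and C5-C3 forms between the other alkene carbon and the carbonyl carbon. C7-C5 drops to a single bond. The reacting atoms are C3, C8, C7 and C5, and at the saddle point they form a ring of four atoms. The triple bond, the carbonyl oxygen, the amino group and both methyl groups stay in place as drawn, and every hydrogen stays on its carbon or nitrogen. All atoms of the two reactants end up in one neutral molecule. In `C#[C:8][CH:7](C)[CH:5](C)[C:3](N)=O`, an open chain, C7 now bears the alkyne carbon C8, and C5 bears the carbonyl carbon C3, each beside its methyl group and hydrogen. Gas phase, electronic energies, barriers from the separated molecules; the geometries come from B3LYP-D3(BJ)/def2-SVP. -0.3 kcal/mol: by so much this step's barrier moves from M06-2X/def2-TZVP, 78.9 kcal/mol, to ωB97M-V/def2-TZVP, 78.6 kcal/mol. For that change the class's median is +0.1 kcal/mol over 189 steps computed alike; eight of ten lie between -1.0 kcal/mol and +1.5 kcal/mol; this step lies inside that span. The class's median move, +0.1 kcal/mol, is small: what counts on a next step of this class computed alike is the allowance: the barrier at M06-2X/def2-TZVP with the median added came within 1.4 kcal/mol of the barrier at ωB97M-V/def2-TZVP in eight of ten or more of these steps. For this step too the sum came within the allowance: 79.0 kcal/mol, 0.4 kcal/mol from its barrier at ωB97M-V/def2-TZVP; taken as it is, the barrier at M06-2X/def2-TZVP misses that at ωB97M-V/def2-TZVP by 0.3 kcal/mol; this step is itself among the 189 steps counted.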